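The hydroxymethyl member is `OC[C:9]([S:6][CH2:7][CH:4]=[CH2:2])=[CH2:5]>>OC[C:9](=[S:6])[CH2:5][CH2:2][CH:4]=[CH2:7]`, and the tert-butyl member is `CC(C)(C)[C:9]([S:6][CH2:7][CH:4]=[CH2:2])=[CH2:5]>>CC(C)(C)[C:9](=[S:6])[CH2:5][CH2:2][CH:4]=[CH2:7]`. The two reactions shown share their class: either one, taken from left to right as drawn, is a Claisen-type [3,3]-sigmatropic rearrangement of an allyl vinyl or allyl aryl ether, sulfide or amine.

Both members start from the same chain of six atoms, running through C2, C4, C7, S6, C9 and C5. On the left-hand side, each is a sulfide: S6 carries an allyl unit through C7, with a double bond between C4 and C2, and a vinyl unit through C9, with a double bond between C9 and C5. On the right-hand side, each is a thioketone with a terminal alkene: S6 is bonded to C9 alone, and a carbon chain runs from C9 through C5, C2 and C4 to C7. C5-C2 forms between the two ends of the original chain, and S6-C7 breaks. C9-S6 rises to a double bond, as does C7-C4, while C5-C9 and C4-C2 each drop to a single bond. The one changed group stands on C9: a hydroxymethyl group in the hydroxymethyl member, a tert-butyl group in the tert-butyl member. On both sides of each reaction, that group is attached directly to C9, an atom whose bonds change. C9 is a vinyl carbon bonded to S6 on the left-hand side and the thiocarbonyl carbon on the right-hand side.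

Structures are not part of the comparison: reactants and products are those optimised at B3LYP-D3(BJ)/def2-SVP for both levels; what is compared throughout is the electronic reaction energy in the gas phase; lower means further towards the negative; at 1.0 kcal/mol or less apart, two reaction energies are too close to call; either member's reaction energy is a difference between the reactant and the product, each at its lowest located minimum: right-hand side less left-hand side. For the reaction energy at B3LYP/def2-SVP the calculation returns -9.8 kcal/mol for the hydroxymethyl member and -5.7 kcal/mol for the tert-butyl member; the difference comes to 4.1 kcal/mol, and the lower value belongs to the hydroxymethyl member. The reaction energies at B3LYP-D3(BJ)/def2-SVP are -9.1 kcal/mol (the hydroxymethyl member) and -6.1 kcal/mol (the tert-butyl member); the hydroxymethyl member's reaction energy is the lower of the two, by 3.0 kcal/mol. The tert-butyl member's reaction energy less the hydroxymethyl member's equals the energy of an exchange on paper, in which the tert-butyl member's reaction runs forwards and the hydroxymethyl member's backwards. The shifts from B3LYP/def2-SVP to B3LYP-D3(BJ)/def2-SVP are +0.7 kcal/mol (the hydroxymethyl member) and -0.4 kcal/mol (the tert-butyl member); the difference between the two changes by 1.1 kcal/mol, from +4.1 kcal/mol to +3.0 kcal/mol. The count for this class covers 1,479 pairs built from 1,517 reactions: by size, reaction energies shift by 1.5 kcal/mol in the median and differences change by 0.7 kcal/mol; eight in ten differences change by no more than 1.5 kcal/mol; 1,088 pairs can be ranked at B3LYP/def2-SVP, and at B3LYP-D3(BJ)/def2-SVP the ranking is unchanged in 931, reversed in 5 and lost, as too close, in 152; this pair is part of that count. On a further pair from this class, take the difference as it stands at B3LYP/def2-SVP and use that value at B3LYP-D3(BJ)/def2-SVP: eight pairs out of ten stay within 1.5 kcal/mol; in 931 of the 1,088 ranked pairs the lower member stays the same; for a single reaction energy the median shift is 1.5 kcal/mol, two times the difference's 0.7 kcal/mol or more; the counts compare one setting with the other and give no verdict on either level. This pair: a change of 1.1 kcal/mol in the difference, within the 1.5 kcal/mol that covers eight pairs in ten; the hydroxymethyl member stays the lower member, at B3LYP/def2-SVP and at B3LYP-D3(BJ)/def2-SVP.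

How often such an estimate holds was counted on some computed cases of the class; for further cases it may hold less often.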